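A: Take the two reactants as drawn, `CC(C)O[C:4]1=[CH:8][C@@H:2]2[CH:6]=[CH:7][C@H:9]1O2` and `Fc1cc(F)cc([C:4]2=[CH:8][C@H:2]3[CH:6]=[CH:7][C@@H:9]2O3)c1`. Each is a bicycle with an oxygen bridge, and the two differ only in the group on C4. One has an isopropoxy group there, the other a 3,5-difluorophenyl group.

B: Where does C4 stand relative to the reacting atoms?

A: It carries the double bond to C8 and is bonded to C9. C2-C6 and C9-C7 break, acetylene leaves, and a furan remains. C4 stands on neither breaking bond, but it sits next to C9, an atom that loses a bond.

B: What would one expect from that position?

A: The forecaster expected the oxygen lone pair of the isopropoxy group to spread into the growing furan ring during the stretching of C9-C7. It reasoned that this would stabilise the transition state beyond the reactant. The forecaster judged that the 3,5-difluorophenyl group would conjugate in reactant and product in equal measure. The forecaster expected the isopropoxy member to have the lower barrier. It also reasoned that the group's place, one atom removed from the breaking bonds, would set the size of the gap.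

B: And the barriers?

A: The level is ωB97M-V/def2-TZVP//B3LYP-D3(BJ)/def2-SVP in the gas phase and the energies are given in electronic energy, unless something else is named; a barrier is counted from the reactant at its lowest located minimum. The blind forecast that the isopropoxy member would have the lower barrier does not hold: the barrier in electronic energy above the reactant at its lowest located minimum at ωB97M-V/def2-TZVP//B3LYP-D3(BJ)/def2-SVP in the gas phase for the 3,5-difluorophenyl member, 41.6 kcal/mol, is lower than that for the isopropoxy member, 44.0 kcal/mol.

B: The size of the gap?

A: The blind forecast of 2.0 kcal/mol for the gap by which the isopropoxy member would lie below the other, both barriers taken in electronic energy above the reactant at its lowest located minimum at ωB97M-V/def2-TZVP//B3LYP-D3(BJ)/def2-SVP in the gas phase, came out 4.4 kcal/mol too large. Stated from one member to the other, the barrier in electronic energy above the reactant at its lowest located minimum at ωB97M-V/def2-TZVP//B3LYP-D3(BJ)/def2-SVP in the gas phase of the isopropoxy member lies 2.4 kcal/mol above that of the 3,5-difluorophenyl member.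

B: Now the transition states. C9-C7 is the bond next to the group, and C2-C6 lies across the ring. How far has each come?

A: Bond orders are Wiberg bond orders in the IAO basis, at B3LYP-D3(BJ)/def2-SVP. At the transition state of the isopropoxy member, C2-C6 and C9-C7 are about equally far along.

B: And set beside the 3,5-difluorophenyl member?

A: The two members are about the same in the mean share of their change in bond order that the two breaking bonds have made, the share of its change in bond order that C2-C6 has made, the share of its change in bond order that C9-C7 has made and the synchronicity, all at the transition state.

B: Where does the step end?

A: Each member ends at a furan plus acetylene, and the reaction energy in electronic energy between the separate, relaxed molecules of the two sides at ωB97M-V/def2-TZVP//B3LYP-D3(BJ)/def2-SVP in the gas phase for the 3,5-difluorophenyl member, 16.2 kcal/mol, is lower than that for the isopropoxy member, 20.4 kcal/mol.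

B: What about the barriers on the method used for the geometries?

A: The barrier in electronic energy above the reactant at its lowest located minimum at B3LYP-D3(BJ)/def2-SVP in the gas phase for the 3,5-difluorophenyl member, 36.8 kcal/mol, is lower than that for the isopropoxy member, 38.8 kcal/mol.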